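`CC(=O)c1ccc(-c2cc[c:6]([N:2]=[N+:5]=[N-:4])[n:3]c2)cc1`

An azide group sits on C6, and the ring nitrogen N3 stands directly next to C6. On the carbon para to C6, the pyridine ring carries a phenyl ring with an acetyl group. The step as drawn is `CC(=O)c1ccc(-c2cc[c:6]([N:2]=[N+:5]=[N-:4])[n:3]c2)cc1>>CC(=O)c1ccc(-c2cc[c:6]3[n:2][n:5][n:4][n:3]3c2)cc1`. The step drawn here, read from left to right, is an azide-tetrazole ring closure.

What has to be known at the outset is which bonds change. N3-N4 forms, a new bond between the ring nitrogen and the end nitrogen of the azide. The product has a five-membered ring fused to the six-membered pyridine ring.

What would that closure cost? The forecaster reasoned that bending the azide and partly disrupting the pyridine ring would set the barrier. Early delocalisation in the new ring should pay some of that back. The forecaster judged that the acetylphenyl group would draw electron density from the ring and raise the barrier slightly. A new sigma bond and a second delocalised ring should pay for what the azide and the pyridine ring give up, and the fused product should end somewhat below the azide.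

How high is the saddle point, and measured how? Energies are given in electronic energy at ωB97M-V/def2-TZVP//B3LYP-D3(BJ)/def2-SVP in the gas phase, unless something else is named, and a barrier is counted from the reactant at its lowest located minimum. On that footing the calculation gives a barrier in electronic energy above the reactant at its lowest located minimum at ωB97M-V/def2-TZVP//B3LYP-D3(BJ)/def2-SVP in the gas phase that comes to 20.3 kcal/mol. Concerning the height of the climb, the blind forecast of 23.0 kcal/mol for the barrier in electronic energy above the reactant at its lowest located minimum at ωB97M-V/def2-TZVP//B3LYP-D3(BJ)/def2-SVP in the gas phase lies 2.7 kcal/mol over the calculated value.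

Is that the only number one may quote? Zero-point energy brings a barrier in electronic energy with zero-point energy above the reactant at its lowest located minimum at ωB97M-V/def2-TZVP//B3LYP-D3(BJ)/def2-SVP in the gas phase that comes to 19.7 kcal/mol. The enthalpy has a barrier in enthalpy above the reactant at its lowest located minimum at ωB97M-V/def2-TZVP//B3LYP-D3(BJ)/def2-SVP in the gas phase that comes to 19.1 kcal/mol. Next stands a barrier in free energy (harmonic, 1 atm) above the reactant at its lowest located minimum at ωB97M-V/def2-TZVP//B3LYP-D3(BJ)/def2-SVP in the gas phase that comes to 20.6 kcal/mol. The low modes need a second look, and that look yields a barrier in free energy (low modes after Grimme, 1 atm) above the reactant at its lowest located minimum at ωB97M-V/def2-TZVP//B3LYP-D3(BJ)/def2-SVP in the gas phase that comes to 20.4 kcal/mol.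

What reference does a free energy assume? A free energy quoted for a dissolved species refers to a standard state of fixed concentration, where a gas is referred to a fixed pressure. Changing the standard state brings a barrier in free energy (harmonic, 1 M) above the reactant at its lowest located minimum at ωB97M-V/def2-TZVP//B3LYP-D3(BJ)/def2-SVP in the gas phase that comes to 20.6 kcal/mol. With both changes made, the climb stands as a barrier in free energy (low modes after Grimme, 1 M) above the reactant at its lowest located minimum at ωB97M-V/def2-TZVP//B3LYP-D3(BJ)/def2-SVP in the gas phase that comes to 20.4 kcal/mol.

Does the number depend on the functional? With the saddle point and the minima on both sides kept as optimised at B3LYP-D3(BJ)/def2-SVP, the barrier in electronic energy above the reactant at its lowest located minimum in the gas phase comes to 20.8 kcal/mol at B3LYP-D3(BJ)/def2-SVP, 18.6 kcal/mol at B3LYP/6-31G(d), 22.8 kcal/mol at M06-2X/6-311+G(d,p), 20.2 kcal/mol at PBE0-D3(BJ)/def2-TZVP and 20.3 kcal/mol at ωB97M-V/def2-TZVP. Taking the levels one at a time, set against B3LYP-D3(BJ)/def2-SVP, B3LYP/6-31G(d)//B3LYP-D3(BJ)/def2-SVP lowers the barrier, counted from the reactant at its lowest located minimum, by 2.2 kcal/mol, both in electronic energy in the gas phase. Next, set against B3LYP-D3(BJ)/def2-SVP, M06-2X/6-311+G(d,p)//B3LYP-D3(BJ)/def2-SVP raises the barrier, counted from the reactant at its lowest located minimum, by 1.9 kcal/mol, both in electronic energy in the gas phase. Finally among the levels, set against B3LYP-D3(BJ)/def2-SVP, PBE0-D3(BJ)/def2-TZVP//B3LYP-D3(BJ)/def2-SVP moves the barrier, counted from the reactant at its lowest located minimum, by 0.6 kcal/mol, which counts as about the same, both in electronic energy in the gas phase.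

What does a surrounding continuum do to the climb? Going from the gas phase to a conductor-like polarizable continuum model of toluene at B3LYP-D3(BJ)/def2-SVP, in electronic energy, moves the barrier, counted from the reactant at its lowest located minimum, by 0.7 kcal/mol, which counts as about the same, and going from the gas phase to the SMD (solvation model based on density) continuum model of toluene at B3LYP-D3(BJ)/def2-SVP, in electronic energy, lowers the barrier, counted from the reactant at its lowest located minimum, by 1.4 kcal/mol. For the second solvent, going from the gas phase to a conductor-like polarizable continuum model of acetonitrile at B3LYP-D3(BJ)/def2-SVP, in electronic energy, lowers the barrier, counted from the reactant at its lowest located minimum, by 1.5 kcal/mol, and going from the gas phase to the SMD (solvation model based on density) continuum model of acetonitrile at B3LYP-D3(BJ)/def2-SVP, in electronic energy, lowers the barrier, counted from the reactant at its lowest located minimum, by 2.3 kcal/mol.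

Where does the step lead? The closure has a reaction energy in electronic energy between the minima at the two ends of the path at B3LYP-D3(BJ)/def2-SVP in the gas phase that comes to 2.1 kcal/mol. The path shows a reaction energy in electronic energy between the minima at the two ends of the path at ωB97M-V/def2-TZVP//B3LYP-D3(BJ)/def2-SVP in the gas phase that comes to -3.9 kcal/mol. The step also has a reaction energy in electronic energy between the separate, relaxed molecules of the two sides at ωB97M-V/def2-TZVP//B3LYP-D3(BJ)/def2-SVP in the gas phase that comes to -3.9 kcal/mol. The blind forecast of -4.0 kcal/mol for the reaction energy in electronic energy between the separate, relaxed molecules of the two sides at ωB97M-V/def2-TZVP//B3LYP-D3(BJ)/def2-SVP in the gas phase lies 0.1 kcal/mol under the calculated value and counts as a hit.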